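The bonds to be made and broken are read off this reaction: `Fc1ccc([C:6]#[N+:8][O-:9])cc1.C[C:4]#[C:3]CO>>C[c:4]1[c:6](-c2ccc(F)cc2)[n:8][o:9][c:3]1CO`. As drawn, from left to right, this step is a 1,3-dipolar cycloaddition of a nitrile oxide to an alkyne. Two bonds have to form, C6-C4 and O9-C3, and no bond breaks outright as drawn. The two triple bonds of the drawing give way instead. Taking the product in a drawing with alternating single and double bonds, C6-N8 drops to a double bond, and C4-C3 drops to a double bond. N8-O9 is drawn as a single bond on both sides of the arrow.

The first molecule is a nitrile oxide. Its three-atom chain runs C6, N8, O9, with a formal plus charge on N8 and a formal minus charge on O9. C6 carries a phenyl ring, and that ring has a fluorine atom at the para position. The second molecule is an alkyne with two different ends: C4 bears a methyl group, and C3 bears a hydroxymethyl group. The hydroxyl group and the fluorine atom stand outside the bonds that change.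

The drawing pairs the ends in one way only: C6 is joined to the methyl-bearing C4, and O9 is joined to C3, the carbon with the hydroxymethyl group. What is new in the product is a ring of five atoms, an isoxazole, and the formal charges on N8 and O9 are gone. In that ring C6 bears the fluorophenyl group, C4 the methyl group and C3 the hydroxymethyl group, with N8 and O9 side by side between C6 and C3.

Electronic energies in the gas phase, barriers from the separated molecules; both levels on geometries from B3LYP-D3(BJ)/def2-SVP. This step's barrier is 17.0 kcal/mol at M06-2X/def2-TZVP and 13.4 kcal/mol at ωB97M-V/def2-TZVP: it moves by -3.6 kcal/mol. The 111 steps of its class computed alike show -2.9 kcal/mol in the median for that change, eight of ten between -3.8 kcal/mol and -1.5 kcal/mol: this step lies inside that span. What to allow for on a next step of this class computed alike: 1.4 kcal/mol around the barrier at M06-2X/def2-TZVP with the class's median added, as in eight of ten or more of these steps. For this step too the sum came within the allowance: 14.1 kcal/mol, 0.7 kcal/mol from its barrier at ωB97M-V/def2-TZVP; with nothing added the two barriers lie 3.6 kcal/mol apart; this step is one of the 111 steps counted.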